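The bonds that have to be made and broken are named by the named atoms of the reaction as drawn: `[CH:2]#[CH:1].[H]/N=[C:3](\N)[N:7](C)C>>C[N:7](C)[C:2]#[CH:1].[H]/N=[CH:3]\N`.

Sorted by what happens to the bonds, this step stands with steps that start from two molecules, from a public data set, recomputed at one level, in which likewise a carbon-hydrogen bond forms, a carbon-nitrogen bond forms, a carbon-hydrogen bond breaks and a carbon-nitrogen bond breaks. The class takes in which changing bonds share an atom and leaves out all else in a structure; in size the members go up to 9 non-hydrogen atoms.

One reactant is ethyne, two carbons joined by a triple bond, each carrying one hydrogen. C2 is the carbon that carries the hydrogen named H2, and C1 is the other carbon. The other reactant has a central carbon, C3, that carries three nitrogens and no hydrogen. One of these is an imino nitrogen, doubly bonded to C3 and bearing one hydrogen. The second is an amino nitrogen bearing two hydrogens. The third is N7, which bears two methyl groups and is therefore bonded to three carbons.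

Two bonds break: C2-H2 in ethyne and N7-C3 in the other reactant. Two bonds form: C3-H2 and N7-C2. The new bond N7-C2 gives one product, in which C2 bears the dimethylamino group and is triple-bonded to C1. The new bond C3-H2 gives the other product, in which C3 bears the former H2 beside its imino and amino nitrogens. At the saddle point, four of the five named atoms, C2, H2, C3 and N7, form a ring, and C1 lies outside it.

In this class two molecules meet at the saddle point; its barriers here are measured from the separated molecules, at B3LYP-D3(BJ)/def2-SVP, on that level's own geometries and harmonic frequencies, each gas ideal at 1 atm, 298.15 K. Zero-point energy, thermal enthalpy and entropy all change on the way up; the first two changes, and minus the temperature times the third, make the electronic barrier a free energy of activation. This step's barrier is 79.4 kcal/mol in electronic energy and 87.5 kcal/mol in free energy: a correction of +8.1 kcal/mol. +11.2 kcal/mol is the entropy term by itself: where two molecules moved and turned freely, one unit does so at the saddle point, and the rest has become vibration. The class is counted over 60 steps: their median correction is +11.3 kcal/mol, and four in five of them fall between +8.1 kcal/mol and +12.3 kcal/mol; the step told here lies at the lower end of that range. For a further step of the class: its electronic barrier plus 11.3 kcal/mol, margin 3.2 kcal/mol: enough in at least four of five counted steps. Tried on this step: 79.4 kcal/mol and 11.3 kcal/mol add up to 90.7 kcal/mol; the calculation gives 87.5 kcal/mol: 3.2 kcal/mol off, inside the margin. B3LYP-D3(BJ)/def2-SVP puts this step's electronic barrier too low: on the same geometries ωB97M-V/def2-TZVP gives 87.8 kcal/mol.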